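A: Take the reactant, `C[C@@H:8]([OH:4])[CH2:6][C:2]#[N:5]`. The hydroxyl group and a methyl group both sit on C8, and C8 is bonded to the methylene carbon C6. C6 carries the cyano group, with C2 as its carbon and N5 as its nitrogen. H4 is the hydroxyl hydrogen on O4.

B: Which bonds can change, given that drawing?

A: I have two channels to set side by side. Channel 1 is drawn as `C[C@@H:8]([OH:4])[CH2:6][C:2]#[N:5]>>C[CH:8]=[O:4].[NH:5]=[C:2]=[CH2:6]`. N5-H4 forms, O4-H4 breaks and C8-C6 breaks. In the product C8-O4 and C6-C2 are drawn as double bonds. C2-N5 is a triple bond in the reactant and a double bond in the product. The reacting atoms form a ring of six atoms at the transition state: O4, H4, N5, C2, C6 and C8. The product side holds two molecules, `CC=O` and `C=C=N`, in one optimised structure.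

B: And the other channel?

A: Channel 2 is drawn as `C[C@@H](O)[CH2:6][C:2]#[N:5]>>C[C@@H](O)[CH2:6][N+:5]#[C-:2]`. C6-N5 forms and C6-C2 breaks. C6 is bonded to C2 in the reactant and to N5 in the product. The hydroxyl group and the methyl group on C8 stay as drawn, and the product side is one molecule, `[C-]#[N+]C[C@@H](C)O`.

B: What would one expect from the drawings alone?

A: The forecaster reasoned that a ring of six atoms would be a comfortable geometry for a hydrogen transfer. It expected the methyl group to help slightly by stabilising the developing carbonyl. It reasoned that the nitrogen lone pair would make the cyano group a reasonable hydrogen acceptor. It also expected the cumulene on the product side to hold that saddle point fairly high. For channel 2 the forecaster judged the shift of a saturated alkyl group to be intrinsically costly. It reasoned that the isonitrile would be the less stable isomer because it would carry formal charge separation. The forecaster expected that channel 1 would have the lower barrier and that a definite gap would separate the two. Energies are given in electronic energy at ωB97X-D3/def2-TZVP in the gas phase, unless something else is named, and a barrier is counted from the reactant as the data set optimised it. The energies at ωB97X-D3/def2-TZVP are those of the data set of Grambow, Pattanaik and Green; the set checked for each saddle point that the motion of the imaginary mode fits the bonds that change and reports no path followed down from any of them; bond orders, charges and any energy named at B3LYP-D3(BJ)/def2-SVP are ours, on the data set's geometries. The blind forecast that channel 1 would have the lower barrier holds: the barrier in electronic energy at ωB97X-D3/def2-TZVP in the gas phase (above the reactant as the data set optimised it) on channel 2, 62.4 kcal/mol, is higher than that on channel 1, 51.4 kcal/mol. On the size of the gap: the blind forecast of 8.0 kcal/mol for the gap by which channel 1 would lie below the other, both barriers taken in electronic energy at ωB97X-D3/def2-TZVP in the gas phase (above the reactant as the data set optimised it), came out 3.0 kcal/mol too small.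

B: How do the two saddle points look? Take channel 1.

A: Bond orders are Wiberg bond orders in the IAO basis, at B3LYP-D3(BJ)/def2-SVP on the data set's geometries. The optimised saddle point shows lengths of 1.21 Å for N5-H4 and 1.30 Å for O4-H4 and 2.24 Å for C8-C6 at the transition state of channel 1. On how far each bond has come: N5-H4 has made 58% of its change in bond order, O4-H4 has made 62% of its change in bond order, and C8-C6 has made 63% of its change in bond order.

B: Are the two bonds to H4 apart at that point?

A: O4-H4 and N5-H4 are about equally far along at the transition state of channel 1.

B: And channel 2, with C6 as the carbon that changes partner?

A: Its saddle point has lengths of 1.83 Å for C6-N5 and 1.78 Å for C6-C2 at the transition state of channel 2. For the bond orders: C6-N5 has made 43% of its change in bond order, and C6-C2 has made 49% of its change in bond order.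

B: What can be said of the two barriers side by side?

A: In the calculation, the barrier in electronic energy at ωB97X-D3/def2-TZVP in the gas phase (above the reactant as the data set optimised it) of channel 2 lies 11.0 kcal/mol above that of channel 1. No winner is named among these channels: the data set holds further channels from this reactant that are not told here.

B: How do the reaction energies compare?

A: The reaction energy in electronic energy at ωB97X-D3/def2-TZVP in the gas phase (between the two sides as the data set optimised them) on channel 2, 21.5 kcal/mol, is lower than that on channel 1, 31.7 kcal/mol.

B: And where does each saddle point stand between its reactant and its product?

A: The transition state of channel 1 is late, and the transition state of channel 2 is central.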